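A forecaster taking up this case had the structures of the step in front of it, with the bonds that change, the level and the medium. It had no number of the calculation: no energy, no length and no bond order.

The step as drawn is `C[C@H]1[C@@H](S(C)(=O)=O)[C@@H:2]2[C:9](=O)[O:8][C@H:5]1[CH:1]=[CH:6]2>>O=[C:9]=[O:8].C[C@H]1[C@@H](S(C)(=O)=O)[CH:2]=[CH:6][CH:1]=[CH:5]1`. The step drawn here, read from left to right, is a retro-Diels-Alder loss of carbon dioxide from the bicyclic adduct of a 2-pyrone and an alkene.

Read from the left, the reactant holds a six-membered carbocycle made of C2, C6, C1, C5 and two other ring carbons, one bearing the methyl group and the other the methylsulfonyl group. The methyl-bearing carbon is joined to C5, and the sulfonyl-bearing carbon is joined to C2. A two-atom bridge spans C2 and C5: C9 carries the carbonyl oxygen and is joined to C2, while O8 is joined to C5. C1 and C6 share the one double bond of the ring. On the right stand carbon dioxide and a six-membered ring with two double bonds. Two bonds break as drawn, C2-C9 and C5-O8. In the drawing, C2-C6 and C1-C5 each rise to a double bond, C6-C1 drops to a single bond, and O8-C9 rises to a double bond.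

The forecaster reasoned that two sigma bonds would have to stretch well before the new pi bonds are formed. That stretching should set the height of the barrier. From this the forecaster inferred a figure for the barrier. The forecaster judged the carbon-carbon bond to the carbonyl carbon to be the weaker and more stretchable of the two, probably mistakenly, as the allylic carbon-oxygen bond of such a lactone is normally the more labile. At the saddle point C2-C9 should, on the forecaster's premise, be the more elongated bond, with C5-O8 expected at a lesser distance. The forecaster pictured both bonds as partly broken and the new pi bonds as partly formed. It concluded that the transition state would be central, neither early nor late.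

The calculation takes up the same matters in turn: the height of the barrier, the two lengths, and the look of the transition state. For the energies, the setting, unless another is named: electronic energy, ωB97M-V/def2-TZVP//B3LYP-D3(BJ)/def2-SVP, the gas phase, with a barrier measured from the reactant at its lowest located minimum. The overall balance of the step comes to a reaction energy of -2.5 kcal/mol between the separate, relaxed molecules of the two sides, in electronic energy at ωB97M-V/def2-TZVP//B3LYP-D3(BJ)/def2-SVP in the gas phase.

Surrounding media give a view of the climb from another side. The barrier, counted from the reactant at its lowest located minimum, falls by 1.9 kcal/mol on the way from the gas phase into a conductor-like polarizable continuum model of acetonitrile, at B3LYP-D3(BJ)/def2-SVP, in electronic energy. Likewise, the barrier, counted from the reactant at its lowest located minimum, falls by 1.6 kcal/mol on the way from the gas phase into the SMD (solvation model based on density) continuum model of acetonitrile, at B3LYP-D3(BJ)/def2-SVP, in electronic energy. For the third medium, the barrier, counted from the reactant at its lowest located minimum, moves by 0.8 kcal/mol on the way from the gas phase into the SMD (solvation model based on density) continuum model of toluene, at B3LYP-D3(BJ)/def2-SVP, in electronic energy: the two values count as about the same.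

Across the functionals tried, with the saddle point and the minima on both sides kept as optimised at B3LYP-D3(BJ)/def2-SVP, the barrier in electronic energy above the reactant at its lowest located minimum in the gas phase comes to 31.2 kcal/mol at B3LYP-D3(BJ)/def2-SVP, 36.7 kcal/mol at PBE0-D3(BJ)/def2-SVP, 35.2 kcal/mol at PBE0-D3(BJ)/def2-TZVP, 35.2 kcal/mol at ωB97X-D/6-311+G(d,p) and 38.3 kcal/mol at ωB97M-V/def2-TZVP. The blind forecast of 31.0 kcal/mol for the barrier in electronic energy above the reactant at its lowest located minimum at ωB97M-V/def2-TZVP//B3LYP-D3(BJ)/def2-SVP in the gas phase proved 7.3 kcal/mol too low.

The geometry comes next. The carbon-carbon bond of the bridge starts with C2-C9 at 1.53 Å at the reactant end of the path, and the optimised saddle point has C2-C9 at 1.79 Å at the transition state. The forecast of 2.25 Å for C2-C9 proved 0.46 Å too long.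

The carbon-oxygen bond of the bridge starts with C5-O8 at 1.45 Å at the reactant end of the path, and the same saddle point has C5-O8 at 2.21 Å at the transition state. The forecast of 2.05 Å for C5-O8 proved 0.16 Å too short.

The look of the transition state remains. Here by bond order is meant the Wiberg bond order in the IAO basis, by charge the IAO charge, at B3LYP-D3(BJ)/def2-SVP. The two breaking bonds show a C2-C9 bond order of 0.59 at the transition state and a C5-O8 bond order of 0.25. Within the ring, the computed structure has a C2-C6 bond order of 1.25 and a C1-C5 bond order of 1.44. The old double bond of the ring stands at a C6-C1 bond order of 1.45, and the departing fragment carries an O8-C9 bond order of 1.52.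

The path runs in one stage. Counted along that path, C2-C9 stands at 37% of its change in bond order at the transition state, and C5-O8 stands at 72% of its change in bond order. Along the path C2-C9 lags behind C5-O8, with a synchronicity of 0.68 at the transition state. The two breaking bonds have made 54% of their change in bond order on average at the transition state. The blind forecast that the transition state would be central holds: the saddle point is central.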